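Look at the two molecules as drawn before you think of any energy. The diene `[CH2:7]=[CH:1]/[CH:9]=[CH:6]/C` carries a methyl group on C6, one of its two terminal carbons, while the other terminus, C7, is a plain methylene end. The dienophile `[CH2:8]=[CH:2]C(=O)N(C)C` has the carbonyl carbon of its dimethylamide group attached to C2, and C8 is again a methylene end. Which bonds must be made? C7-C8 forms and C6-C2 forms, so a ring of six atoms closes, and in the product `C[C@@H]1C=CCC[C@@H]1C(=O)N(C)C` the methyl group and the dimethylamide group stand on neighbouring ring carbons. The transition state treated here is the endo one.

What would you guess from the structures alone? The forecaster reasoned that nitrogen feeds its lone pair into the carbonyl group, so that the dienophile should be a weak acceptor. It reasoned that the methyl group on the diene would help a little as a donor, but that it would also stand in the way where the amide-bearing carbon has to bond. A barrier above that of a plain acrylate with butadiene was therefore expected. For the reaction energy the forecaster argued that trading two pi bonds for two sigma bonds should release a great deal of energy, and that lost amide conjugation and the neighbouring pair of substituents would take some of it back.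

Now you need a convention: unless something else is named, an energy here is an electronic energy at ωB97M-V/def2-TZVP on geometries from B3LYP-D3(BJ)/def2-SVP in the gas phase, and a barrier is counted from the separated molecules. For the height of the saddle point the calculation gives a 16.9 kcal/mol barrier in electronic energy above the separated molecules at ωB97M-V/def2-TZVP//B3LYP-D3(BJ)/def2-SVP in the gas phase. On the barrier, the blind forecast of 22.0 kcal/mol for the barrier in electronic energy above the separated molecules at ωB97M-V/def2-TZVP//B3LYP-D3(BJ)/def2-SVP in the gas phase came out 5.1 kcal/mol too high. On the other side of the step, the blind forecast of -40.0 kcal/mol for the reaction energy in electronic energy between the separate, relaxed molecules of the two sides at ωB97M-V/def2-TZVP//B3LYP-D3(BJ)/def2-SVP in the gas phase came out 5.4 kcal/mol too high.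

From where else can you count? The two partners form a complex, and from that starting point the calculation gives an 18.9 kcal/mol barrier in electronic energy above the complex of the two partners at ωB97M-V/def2-TZVP//B3LYP-D3(BJ)/def2-SVP in the gas phase.

What do other levels make of the same saddle point? According to the calculation, on this one geometry the barrier in electronic energy above the separated molecules in the gas phase comes to 9.7 kcal/mol at B3LYP-D3(BJ)/def2-SVP, 14.2 kcal/mol at B3LYP-D3(BJ)/def2-TZVP, 13.2 kcal/mol at ωB97M-V/def2-SVP, 13.7 kcal/mol at ωB97X-D/def2-SVP and 16.9 kcal/mol at ωB97M-V/def2-TZVP. Taking the steps away from the geometry's own level one at a time, going from B3LYP-D3(BJ)/def2-SVP to B3LYP-D3(BJ)/def2-TZVP//B3LYP-D3(BJ)/def2-SVP, in electronic energy in the gas phase, raises the barrier by 4.5 kcal/mol. With the other functionals, going from B3LYP-D3(BJ)/def2-SVP to ωB97M-V/def2-SVP//B3LYP-D3(BJ)/def2-SVP, in electronic energy in the gas phase, raises the barrier by 3.5 kcal/mol, and going from B3LYP-D3(BJ)/def2-SVP to ωB97X-D/def2-SVP//B3LYP-D3(BJ)/def2-SVP, in electronic energy in the gas phase, raises the barrier by 3.9 kcal/mol.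

And what of a surrounding medium? The calculation finds that going from the gas phase to a conductor-like polarizable continuum model of toluene at B3LYP-D3(BJ)/def2-SVP, in electronic energy, moves the barrier by 0.7 kcal/mol, which counts as about the same. For the second continuum, going from the gas phase to a conductor-like polarizable continuum model of acetonitrile at B3LYP-D3(BJ)/def2-SVP, in electronic energy, raises the barrier by 1.1 kcal/mol.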